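What sits on the reacting atoms? Start with the drawing: `COC[C:2]1=[C:8](C)[CH2:1][S@:5](=O)[O:9][CH2:6]1>>COC[C:2]([C:8](C)=[CH2:1])=[CH2:6].O=[S:5]=[O:9]`. The ring has six atoms: C1, S5, O9, C6, C2 and C8. C1 and C6 are both methylene carbons, C1 attached to S5 and C6 attached to O9. Next to them stand the two carbons of the ring double bond: C8 bears a methyl group and C2 bears a methoxymethyl group. S5 also carries an oxygen outside the ring, and S5 is a stereocentre.

What has to happen? C1-S5 breaks and C6-O9 breaks. C8-C2 drops to a single bond, C1-C8 rises to a double bond, C2-C6 rises to a double bond, and O9-S5 rises to a double bond. What leaves is sulfur dioxide, `O=S=O`, and what remains is the diene `C=C(C)C(=C)COC`.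

Where, then, is the fork? The bonds and the products are the same on both paths. The paths go by the names exo and endo, with `COC[C:2]1=[C:8](C)[CH2:1][S@:5](=O)[O:9][CH2:6]1` drawn as the reactant of the exo path and `COC[C:2]1=[C:8](C)[CH2:1][S@@:5](=O)[O:9][CH2:6]1` as that of the endo path, but these two drawings are mirror images, and either enantiomer can take either path. The fork lies in the shape of the transition state.

What could separate two such paths? The forecaster pictured the oxygen on S5 folded over the forming diene on the endo path and pointing away from it on the exo path. It reasoned that the lone pairs of that oxygen would interact with the diene terminus in the endo arrangement alone. The forecaster argued that the endo arrangement would also need less reorganization from the reactant. The forecaster expected that the endo transition state would lie lower. It also guessed the size of the gap: that of an added attraction, with no primary bonding change behind it.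

Unless something else is named, barriers are counted from the reactant at its lowest located minimum and given in electronic energy, in the gas phase, at ωB97M-V/def2-TZVP//B3LYP-D3(BJ)/def2-SVP. Concerning the two barriers, the blind forecast that the endo path would have the lower barrier holds: the barrier in electronic energy above the reactant at its lowest located minimum at ωB97M-V/def2-TZVP//B3LYP-D3(BJ)/def2-SVP in the gas phase on the endo path, 23.5 kcal/mol, is lower than that on the exo path, 26.7 kcal/mol. The blind forecast of 2.5 kcal/mol for the gap by which the endo path would lie below the other, both barriers taken in electronic energy above the reactant at its lowest located minimum at ωB97M-V/def2-TZVP//B3LYP-D3(BJ)/def2-SVP in the gas phase, came out 0.7 kcal/mol too small, which counts as a hit.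

What has the calculation settled, then? The barrier in electronic energy above the reactant at its lowest located minimum at ωB97M-V/def2-TZVP//B3LYP-D3(BJ)/def2-SVP in the gas phase of the endo path lies 3.2 kcal/mol below that of the exo path, and the endo path is favoured over the exo path, of the paths computed.

How do the far ends of the two paths compare? The reaction energy in electronic energy between the separate, relaxed molecules of the two sides at ωB97M-V/def2-TZVP//B3LYP-D3(BJ)/def2-SVP in the gas phase on the exo path, 10.0 kcal/mol, and that on the endo path, 10.0 kcal/mol, are about the same. Is the same order of barriers there at the level of the geometries? The barrier in electronic energy above the reactant at its lowest located minimum at B3LYP-D3(BJ)/def2-SVP in the gas phase on the exo path, 22.4 kcal/mol, is higher than that on the endo path, 20.1 kcal/mol.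

What can be said of the transition states themselves? For any talk of bond change, bond orders are Wiberg bond orders in the IAO basis, at B3LYP-D3(BJ)/def2-SVP. On the place of the saddle points along the paths, the transition state is central in both paths. The exo path shows 2.28 Å for C1-S5 and 1.96 Å for C6-O9 at the exo transition state, and the endo path shows 2.21 Å for C1-S5 and 1.97 Å for C6-O9 at the endo transition state. What do the two paths share at this point? The two paths are about the same in the C6-O9 distance, the mean share of their change in bond order that the two breaking bonds have made and the synchronicity, all at the transition state. In what do they differ? C1-S5 at the exo transition state, 2.28 Å, is longer than that bond at the endo transition state, 2.21 Å. And how does the C1-S5 distance at the transition state go with the barrier in this pair?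

In this pair the lower barrier in electronic energy above the reactant at its lowest located minimum at ωB97M-V/def2-TZVP//B3LYP-D3(BJ)/def2-SVP in the gas phase goes with the shorter C1-S5 distance at the transition state.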